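`COC(OC)[N:3]=[C:1]=[N:5]C.C[C:6](=[O:4])[OH:9]`

Notes to self, structures first. C1 is the central carbon, flanked by N3 and N5. N5 carries a methyl group, and N3 carries a carbon with two methoxy groups on it. In the partner, C6 holds a methyl group, the carbonyl oxygen O4 and the hydroxyl oxygen O9, and O9 holds H9. As drawn: `COC(OC)[N:3]=[C:1]=[N:5]C.C[C:6](=[O:4])[OH:9]>>COC(OC)/[N:3]=[C:1](/[NH:5]C)[O:4][C:6](C)=[O:9]`.

The step drawn here, read from left to right, is an addition of a carboxylic acid to a carbodiimide over a ring of six, giving the O-acylisourea.

Two bonds form, N5-H9 and C1-O4, and O9-H9 breaks. In the same step N5-C1 drops to a single bond, O4-C6 drops to a single bond, and C6-O9 rises to a double bond.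

The forecaster reasoned that O4 would attack C1 as H9 passed from O9 to N5. It reasoned that a ring of six would let the proton travel in a nearly straight line. The forecaster judged C1 strongly electrophilic between its two nitrogens. The forecaster assumed that acetic acid would bring no special activation. From all this one would expect the usual height for an addition coupled to a proton transfer.

For the overall energy, the forecaster reasoned that two pi bonds would give way to a new carbon-oxygen sigma bond and a nitrogen-hydrogen bond. The forecaster expected the loss of the cumulene and the new sigma bond to make the step clearly downhill. It thought that the product would gain less stabilisation than an amide.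

Now to the calculation. Unless something else is named, an energy here is an electronic energy at ωB97M-V/def2-TZVP on geometries from B3LYP-D3(BJ)/def2-SVP in the gas phase, and a barrier is counted from the separated molecules.

The climb to the saddle point comes out as a barrier of 8.5 kcal/mol in electronic energy above the separated molecules at ωB97M-V/def2-TZVP//B3LYP-D3(BJ)/def2-SVP in the gas phase. The blind forecast of 23.0 kcal/mol for the barrier in electronic energy above the separated molecules at ωB97M-V/def2-TZVP//B3LYP-D3(BJ)/def2-SVP in the gas phase came out 14.5 kcal/mol too high.

So which barrier do I quote? Zero-point energy is the next term, and the step then shows a barrier of 7.3 kcal/mol in electronic energy with zero-point energy above the separated molecules at ωB97M-V/def2-TZVP//B3LYP-D3(BJ)/def2-SVP in the gas phase. Enthalpy comes next, with a barrier of 7.0 kcal/mol in enthalpy above the separated molecules at ωB97M-V/def2-TZVP//B3LYP-D3(BJ)/def2-SVP in the gas phase.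

The free energy of activation is the difference in free energy between the transition state and the starting molecules, and it is the quantity that enters the rate constant of transition state theory.

The saddle point stands at a barrier of 18.7 kcal/mol in free energy (harmonic, 1 atm) above the separated molecules at ωB97M-V/def2-TZVP//B3LYP-D3(BJ)/def2-SVP in the gas phase. Going from electronic energy to free energy (harmonic, 1 atm) at B3LYP-D3(BJ)/def2-SVP in the gas phase raises the barrier, counted from the separated molecules, by 10.2 kcal/mol. Swapping the treatment of the low modes brings a barrier of 20.1 kcal/mol in free energy (low modes after Grimme, 1 atm) above the separated molecules at ωB97M-V/def2-TZVP//B3LYP-D3(BJ)/def2-SVP in the gas phase. Moving the standard state instead brings a barrier of 16.8 kcal/mol in free energy (harmonic, 1 M) above the separated molecules at ωB97M-V/def2-TZVP//B3LYP-D3(BJ)/def2-SVP in the gas phase. With both changes in place, the value is a barrier of 18.2 kcal/mol in free energy (low modes after Grimme, 1 M) above the separated molecules at ωB97M-V/def2-TZVP//B3LYP-D3(BJ)/def2-SVP in the gas phase.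

Last, where the step leads. The path closes on a reaction energy of -8.9 kcal/mol in electronic energy between the minima at the two ends of the path at ωB97M-V/def2-TZVP//B3LYP-D3(BJ)/def2-SVP in the gas phase. The same path shows a reaction energy of -7.0 kcal/mol in electronic energy between the minima at the two ends of the path at B3LYP-D3(BJ)/def2-SVP in the gas phase. The step delivers a reaction energy of -19.5 kcal/mol in electronic energy between the separate, relaxed molecules of the two sides at ωB97M-V/def2-TZVP//B3LYP-D3(BJ)/def2-SVP in the gas phase. On the overall energy of the step, the blind forecast of -15.0 kcal/mol for the reaction energy in electronic energy between the separate, relaxed molecules of the two sides at ωB97M-V/def2-TZVP//B3LYP-D3(BJ)/def2-SVP in the gas phase came out 4.5 kcal/mol too high.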